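The forecaster thought first of a four-centre exchange with no hydrogen at hand to ease it. What do the drawn structures show? The reactant is `C[C:9](=O)[CH:3](C)C[C:7](=O)[OH:8]`. C3 carries a methyl group and the acetyl carbon C9, and a methylene group joins C3 to the acid carbon C7, which bears the hydroxyl oxygen O8. The products are `C[CH:3]1C[C:7]1=O`, a ketone in a ring of three carbons, and `C[C:9](=O)[OH:8]`.

Which bonds must change? C3-C7 forms and C9-O8 forms. C3-C9 breaks and C7-O8 breaks. At the transition state the reacting atoms C3, C7, O8 and C9 form a ring of four atoms.

How high did the forecaster think the barrier would be? The forecaster reasoned that two sigma bonds exchanged within such a small array would overlap poorly. It reasoned that a lone pair on the oxygen could attack the ketone carbonyl, and that this would help only slightly. The cleavage at C3 and the closing of the small ring were expected to be costly. A very high barrier was therefore expected.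

What look should the transition state have? The forecaster judged the product side to be much the poorer in energy, so that the transition state should look like the products. The guess was late.

What lengths would go with that? The forecaster pictured O8 as largely handed over to C9, so that C9-O8 should be short but longer than an ordinary single bond of an acid. The forecaster thought that the closing of C3-C7 would be somewhat further from complete. It reasoned that C7 would take on acylium-like character as the oxygen leaves, and that C3 would swing between its two carbon partners. The guessed C3-C7 length was placed between the separation expected in the reactant and the bond expected in the product.

The RGD1 data set reports no path followed from this saddle point at a DFT level; it assigned the saddle point to this reaction with a trained classifier. The saddle point and the energies are the set's: electronic energies at B3LYP-D3/TZVP in the gas phase, each side as the set optimised it, each molecule on its own. Ours, at B3LYP-D3(BJ)/def2-SVP on the set's geometries, are the bond orders (Wiberg, IAO basis) and the IAO charges.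

How close have the two carbons of the new ring bond come? The optimised saddle point has C3-C7 at 1.90 Å at the transition state. The forecast of 1.85 Å for C3-C7 is 0.05 Å shorter than the calculated value and counts as a hit.

Where does the oxygen stand with respect to its new carbon? The same geometry shows C9-O8 at 1.57 Å. On this carbon-oxygen contact, the forecast of 1.50 Å for C9-O8 is 0.07 Å shorter than the calculated value and counts as a hit.

What of the two bonds that break? The structure has C3-C9 at 2.32 Å and C7-O8 at 1.86 Å.

What do the bond orders say about the two forming bonds? Here the bond order of C3-C7 at the transition state, 0.41, is smaller than that of C9-O8, 0.68. For the breaking pair, the bond order of C3-C9 at the transition state, 0.27, is smaller than that of C7-O8, 0.37.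

How far has each bond come? Among the forming bonds, C3-C7 has made 42% of its change in bond order at the transition state, and C9-O8 has made 62% of its change in bond order. Among the breaking bonds, C3-C9 has made 72% of its change in bond order, and C7-O8 has made 66% of its change in bond order. About the acid carbon, at the transition state, C3-C7 is less advanced than C7-O8. The four changes yield a synchronicity of 0.90 at the transition state.

Where does that place the saddle point between the two sides? In the calculation, on average the four forming and breaking bonds stand at 61% of their change in bond order at the transition state. As to its position, the blind forecast that the transition state would be late holds: the transition state is late.

What does the exchange cost between the two sides? The calculation finds a 53.5 kcal/mol reaction energy. The way back has a reverse barrier of 43.3 kcal/mol above the separate products.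

How high is the climb in the forward direction? It comes out as a 96.8 kcal/mol barrier above the reactant. The blind forecast of 90.0 kcal/mol for the barrier lies 6.8 kcal/mol under the calculated value.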